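`N#CC[N:8]=[N+:7]=[N-:2].C[C:4]([N+](=O)[O-])=[CH2:6]`

Let us start with the bonds. Two new bonds have to be made, N8-C4 and N2-C6, and none of the drawn bonds has to be broken outright. Here is the whole thing with its labels: `N#CC[N:8]=[N+:7]=[N-:2].C[C:4]([N+](=O)[O-])=[CH2:6]>>C[C@@:4]1([N+](=O)[O-])[N:8](CC#N)[N:7]=[N:2][CH2:6]1`.

We have two partners. One is the azide `N#CC[N:8]=[N+:7]=[N-:2]`, a chain of three nitrogen atoms in which N8 carries the cyanomethyl group, N7 sits in the middle with the formal positive charge, and N2 is the terminal atom with the formal negative charge. The other is the nitroalkene `C[C:4]([N+](=O)[O-])=[CH2:6]`, where C4 bears both the methyl group and the nitro group and C6 is the methylene end. In the product `C[C@@:4]1([N+](=O)[O-])[N:8](CC#N)[N:7]=[N:2][CH2:6]1` these atoms are joined in a ring of five: N8, N7, N2, C6 and C4. The substituted nitrogen is attached to the substituted carbon, and the terminal nitrogen to the methylene carbon.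

What else do the drawings tell us? C4-C6 drops to a single bond. N8-N7 drops to a single bond as well. The formal charges on N7 and N2 are gone in the product, and C4 has become a carbon with four different neighbours.

So we write our questions on the board. Where do the atoms stand, and what does it cost, near the start of the stretch in which the bonds change? Where along that stretch does the transition state lie? Do the bond changes come in one stage or in several? Where does each of the two new bonds reach the midpoint of its change? And how high is the barrier?

Two conventions, so that we all speak of the same things: charges are IAO charges and bond orders are Wiberg bond orders in the IAO basis. For the energies, barriers are counted from the complex of the two partners; unless something else is named they are given in electronic energy, in the gas phase, at B3LYP-D3(BJ)/def2-SVP.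

Now we walk along the path from the reactant end, and we keep our eyes on the two gaps that have to close, the one between N8 and C4 and the one between N2 and C6. In the calculation, at 4% of the stretch of the path in which the bonds change the electronic energy at B3LYP-D3(BJ)/def2-SVP in the gas phase is 10.4 kcal/mol above the complex of the two partners, with N8-C4 at 2.51 Å (bond order 0.05), N2-C6 at 2.52 Å (0.07).

Next on the board is the shape of the path. On that, along the path the bonds change in one stage. As for the location of the top, the transition state lies at 43% of the stretch of the path in which the bonds change, and judged by how far the bond changes have come, the transition state is early.

We move on to a point just beyond the top and look at the same two distances and their bond orders again. Here, at 49% of the stretch of the path in which the bonds change the electronic energy at B3LYP-D3(BJ)/def2-SVP in the gas phase is 20.1 kcal/mol above the complex of the two partners, with N8-C4 at 2.09 Å (bond order 0.38), N2-C6 at 1.95 Å (0.53).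

Then the midpoints of the two new bonds, each taken by itself. For the bond at the methylene end, N2-C6 reaches half of its change at 47% of the stretch of the path in which the bonds change. For the bond at the carbon that bears the nitro group, N8-C4 reaches half of its change at 60% of that stretch.

That leaves the height of the top. The path's own level yields a 20.6 kcal/mol barrier in electronic energy above the complex of the two partners at B3LYP-D3(BJ)/def2-SVP in the gas phase. On the same geometries, the second level comes out with a 24.5 kcal/mol barrier in electronic energy above the complex of the two partners at ωB97M-V/def2-TZVP//B3LYP-D3(BJ)/def2-SVP in the gas phase.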